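The drawing of the two reacting molecules already separates their ends. In `C/[N+:1]([CH2-:7])=[CH:9]\C`, a three-atom unit runs from C7 through N1 to C9. C7 is a bare methylene end with the formal negative charge, N1 bears a methyl group and the formal positive charge, and C9 bears a methyl group and one hydrogen. In `COC(=O)CC[C:8]#[CH:6]`, the triple bond stands at the end of the molecule: C6 bears a hydrogen, and C8 bears a chain of two methylene groups that ends in the methyl ester group.

The two ends of the three-atom unit can meet the two carbons of the triple bond in two ways. Each way forms two new carbon-carbon bonds and closes a ring of five atoms. On the path named substituted carbon at substituted carbon, C9-C8 and C7-C6 form: `C/[N+:1]([CH2-:7])=[CH:9]\C.COC(=O)CC[C:8]#[CH:6]>>COC(=O)CC[C:8]1=[CH:6][CH2:7][N:1](C)[C@@H:9]1C`. This gives `COC(=O)CC[C:8]1=[CH:6][CH2:7][N:1](C)[C@@H:9]1C`, in which C9, with its methyl group, is bonded to C8, the carbon with the chain. On the path named substituted carbon at unsubstituted carbon, C9-C6 and C7-C8 form: `C/[N+:1]([CH2-:7])=[CH:9]\C.COC(=O)CC[C:8]#[CH:6]>>COC(=O)CC[C:8]1=[CH:6][C@@H:9](C)[N:1](C)[CH2:7]1`. This gives `COC(=O)CC[C:8]1=[CH:6][C@@H:9](C)[N:1](C)[CH2:7]1`, in which C6 stands between the carbon with the methyl group and the carbon with the chain. In both products C9-N1 drops to a single bond, the drawn charges are gone, and the former triple bond stands in the ring as a double bond.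

The forecaster reasoned that the ester group would be too remote to act on the triple bond. It reasoned that the methyl group on C9 would push the density of the filled frontier orbital toward C7. It also reasoned that the chain on C8 would leave the larger coefficient of the empty orbital at C6. Matching the two largest coefficients should pair C7 with C6 and should leave C9 to close onto C8. The rival pairing would keep the methyl group on C9 away from the chain on C8, but the forecaster argued, mistakenly, that it would force the smaller coefficients together; on the forecaster's own ranking it would pair each smaller coefficient with a larger one. The forecaster expected that the orbital matching would win and that the path joining C7 to C6 would have the lower barrier.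

Unless something else is named, an energy here is an electronic energy at ωB97M-V/def2-TZVP on geometries from B3LYP-D3(BJ)/def2-SVP in the gas phase and a barrier is counted from the separated molecules. The blind forecast that the substituted carbon at substituted carbon path would have the lower barrier does not hold: the barrier in electronic energy above the separated molecules at ωB97M-V/def2-TZVP//B3LYP-D3(BJ)/def2-SVP in the gas phase on the substituted carbon at unsubstituted carbon path, -2.7 kcal/mol, and that on the substituted carbon at substituted carbon path, -2.5 kcal/mol, are about the same.

What do the two saddle points look like? In each of them the reacting atoms form a ring of five atoms. The distances of the forming bonds come next, and then the progress of each bond. As for that progress, by bond order is meant the Wiberg bond order in the IAO basis, at B3LYP-D3(BJ)/def2-SVP. The transition state is early in both paths. At the saddle point that joins C7 to C6, C9-C8 at the transition state of the substituted carbon at substituted carbon path, 2.60 Å, is longer than C7-C6, 2.53 Å. C7-C6 and C9-C8 are about equally far along at the transition state of the substituted carbon at substituted carbon path. Turning to the saddle point that joins C9 to C6, C9-C6 at the transition state of the substituted carbon at unsubstituted carbon path, 2.51 Å, is shorter than C7-C8, 2.60 Å. C9-C6 and C7-C8 are about equally far along at the transition state of the substituted carbon at unsubstituted carbon path. Set side by side, the two paths are about the same in the mean share of their change in bond order that the two forming bonds have made and the synchronicity, all at the transition state.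

How far apart do the two saddle points lie in energy? The barrier in electronic energy above the separated molecules at ωB97M-V/def2-TZVP//B3LYP-D3(BJ)/def2-SVP in the gas phase of the substituted carbon at substituted carbon path and that of the substituted carbon at unsubstituted carbon path lie 0.2 kcal/mol apart, which counts as about the same. The substituted carbon at unsubstituted carbon path and the substituted carbon at substituted carbon path lie too close to name a winner.

What of the two products? Here the reaction energy in electronic energy between the separate, relaxed molecules of the two sides at ωB97M-V/def2-TZVP//B3LYP-D3(BJ)/def2-SVP in the gas phase on the substituted carbon at unsubstituted carbon path, -91.8 kcal/mol, and that on the substituted carbon at substituted carbon path, -91.8 kcal/mol, are about the same. The final pair of barriers belongs to the level of the geometries, where the barrier in electronic energy above the separated molecules at B3LYP-D3(BJ)/def2-SVP in the gas phase on the substituted carbon at unsubstituted carbon path, -6.0 kcal/mol, and that on the substituted carbon at substituted carbon path, -5.6 kcal/mol, are about the same.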